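Question: how high is the barrier of the cycloaddition `C[C:1](C)=[N+:2]=[N-:6].C[C:5](C=O)=[CH2:8]>>C[C:1]1(C)[N:2]=[N:6][C@:5](C)(C=O)[CH2:8]1`, and how does the number depend on the level at which the energy is evaluated?

Start from the structures as drawn. In `C[C:1](C)=[N+:2]=[N-:6]` the carbon C1 bears two methyl groups and is double-bonded to N2, which carries a formal positive charge; N2 is in turn double-bonded to the terminal N6, which carries the formal negative charge. In `C[C:5](C=O)=[CH2:8]` the carbon C5 bears a methyl group and an aldehyde group, and it is double-bonded to the unsubstituted methylene end C8. The product `C[C:1]1(C)[N:2]=[N:6][C@:5](C)(C=O)[CH2:8]1` is a five-membered ring built from C1, N2, N6, C5 and C8. To reach it, C1-C8 forms and N6-C5 forms. C1-N2 drops to a single bond, and C8-C5 drops to a single bond as well, while N2 and N6 are drawn with a double bond between them in the ring. C5 becomes a stereocentre with four different neighbours: N6, C8, the methyl group and the aldehyde group. The transition state located for this step has the aldehyde carbonyl group s-cis to the reacting C5-C8 double bond.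

All stationary points were optimised at B3LYP-D3(BJ)/def2-SVP in the gas phase; each other level enters as a single point on those structures. Two things are open. What barrier does each level assign to this saddle point? How much energy does the ring closure release at each of them?

A convention for the energies comes before any value: barriers are counted from the separated molecules; unless something else is named they are given in electronic energy, in the gas phase, at B3LYP-D3(BJ)/def2-SVP. For the barrier, with the saddle point and the minima on both sides kept as optimised at B3LYP-D3(BJ)/def2-SVP, the barrier in electronic energy above the separated molecules in the gas phase comes to 3.0 kcal/mol at B3LYP-D3(BJ)/def2-SVP, 5.9 kcal/mol at B3LYP-D3(BJ)/def2-TZVP, 5.6 kcal/mol at M06-2X/6-311+G(d,p), 4.6 kcal/mol at PBE0-D3(BJ)/def2-TZVP and 6.9 kcal/mol at ωB97M-V/def2-TZVP.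

Now the reaction energies, in the same order of levels. At the geometry's own level the ring closure has a reaction energy of -32.2 kcal/mol in electronic energy between the separate, relaxed molecules of the two sides at B3LYP-D3(BJ)/def2-SVP in the gas phase. Next stands a reaction energy of -27.9 kcal/mol in electronic energy between the separate, relaxed molecules of the two sides at B3LYP-D3(BJ)/def2-TZVP//B3LYP-D3(BJ)/def2-SVP in the gas phase. The third entry is a reaction energy of -39.0 kcal/mol in electronic energy between the separate, relaxed molecules of the two sides at M06-2X/6-311+G(d,p)//B3LYP-D3(BJ)/def2-SVP in the gas phase. The fourth is a reaction energy of -37.7 kcal/mol in electronic energy between the separate, relaxed molecules of the two sides at PBE0-D3(BJ)/def2-TZVP//B3LYP-D3(BJ)/def2-SVP in the gas phase. The fifth is a reaction energy of -39.9 kcal/mol in electronic energy between the separate, relaxed molecules of the two sides at ωB97M-V/def2-TZVP//B3LYP-D3(BJ)/def2-SVP in the gas phase.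

What remains is the shift of the barrier against the geometry's own level, level by level. In electronic energy in the gas phase, the change from B3LYP-D3(BJ)/def2-SVP to B3LYP-D3(BJ)/def2-TZVP//B3LYP-D3(BJ)/def2-SVP raises the barrier, counted from the separated molecules, by 2.9 kcal/mol. In electronic energy in the gas phase, the change from B3LYP-D3(BJ)/def2-SVP to M06-2X/6-311+G(d,p)//B3LYP-D3(BJ)/def2-SVP raises the barrier, counted from the separated molecules, by 2.6 kcal/mol. In electronic energy in the gas phase, the change from B3LYP-D3(BJ)/def2-SVP to PBE0-D3(BJ)/def2-TZVP//B3LYP-D3(BJ)/def2-SVP raises the barrier, counted from the separated molecules, by 1.6 kcal/mol. In electronic energy in the gas phase, the change from B3LYP-D3(BJ)/def2-SVP to ωB97M-V/def2-TZVP//B3LYP-D3(BJ)/def2-SVP raises the barrier, counted from the separated molecules, by 4.0 kcal/mol.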